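How high is the barrier that carries a piperidine ring out of its chair when a branched benzylic carbon stands on its nitrogen? The case is this amide: `CC(C)([C@H]1c2ccccc2N(C(c2ccc([C@H:3](C)[N:4]3[CH2:1][CH2:5][CH2:7][CH2:2][CH2:6]3)cc2)=O)C1)C`. No bond forms or breaks: this is a piperidine ring leaving its chair. The moving part is the ring C1-C5-C7-C2-C6-N4, with N4 bonded back to C1. On N4 stands C3, which carries a methyl group and a benzene ring. At the para position of that ring, a carbonyl group joins the nitrogen of a fused system, where a benzene ring shares an edge with another ring that holds the amide nitrogen. A tert-butyl group sits on the carbon of that ring next to the benzene ring. The source of both energies and geometries is a neural network potential named OrbMol v2.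

The forecaster began from the ordinary cyclohexane chair to twist-boat change, taking the saturated ring with its single nitrogen as a variant of that reference. The climb, it reasoned, forced several ring torsions through near-eclipsed arrangements, above all along C5-C7-C2. Nitrogen seemed to help a little, carrying one hydrogen fewer than a ring carbon and offering softer torsions and an adjustable pyramid, which placed the barrier slightly below the carbocyclic value. C3 was read as a branched carbon that still pressed on the ring, its methyl and aryl groups gauche to C1 and C6 and pushing against their hydrogens. The twist-boat altered the torsions around N4 and could ease that pressure, so the end form was credited with some stabilisation and the transition region with a smaller share. The amide, the fused unit and the tert-butyl group were judged too remote to act on the ring beyond faint contacts, and saturated C3 cut off any electronic link to N4. On those grounds the forecaster committed to figures for both the barrier and the end form.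

The potential aims to copy ωB97M-V with def2-TZVPD. The path runs from one minimum through a transition state to the next minimum. In the chair, C3 on N4 is equatorial. A chair stands at the start and a twist-boat at the end. Two geometric readings trace the path. The total pucker of the ring is 0.58 Å in the chair, 0.60 Å at the transition state and 0.78 Å in the twist-boat. The sum of the three bond angles at N4 is about 340° in the chair, 336° at the transition state and about 340° in the twist-boat. The energies complete the account. Barriers count from the first minimum, in gas-phase electronic energy. The crossing requires a barrier of 10.7 kcal/mol. One initial conformer underlies the barrier. The guess of 10.0 kcal/mol for the barrier was 0.7 kcal/mol too low. The second minimum sits 5.7 kcal/mol above the first. The profile also gives 5.0 kcal/mol for the reverse step. The guess for the end minus the start, 5.0 kcal/mol, lay 0.7 kcal/mol too low. The step ends before the inverted chair, which was not calculated.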